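I start with the bonds in `Br[C:9]#[N+:8][O-:7].c1ccc(/[CH:2]=[N:4]/C2CC2)cc1>>Br[C:9]1=[N:8][O:7][C@H:2](c2ccccc2)[N:4]1C1CC1`: C9-N4 and O7-C2 are the two that form. N4-C2 drops to a single bond, and C9-N8 is drawn triple on the left and double on the right. The atoms C9, N8, O7, C2 and N4 end up in one ring of five.

That is the bromo member. The hydrogen member keeps the same partner, `C(=N\C1CC1)/c1ccccc1`, and its reaction is `[CH:9]#[N+:8][O-:7].c1ccc(/[CH:2]=[N:4]/C2CC2)cc1>>c1ccc([C@H:2]2[O:7][N:8]=[CH:9][N:4]2C2CC2)cc1`. The one change is the group on C9: bromo in the first reaction, hydrogen in the second. C9 is itself an atom that takes on a new bond. The change sits directly on a reacting atom.

I have four questions now. What does this swap do to the barrier? How far has each new bond come at the transition state? How evenly do the bonds change? Where does the step end?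

The barrier comes next, and energies need a convention: unless the sentence names something else, read every energy as electronic energy at ωB97M-V/def2-TZVP on geometries from B3LYP-D3(BJ)/def2-SVP in the gas phase and every barrier as measured from the separated molecules. In the calculation, from the hydrogen member to the bromo member the barrier in electronic energy above the separated molecules at ωB97M-V/def2-TZVP//B3LYP-D3(BJ)/def2-SVP in the gas phase goes down by 3.5 kcal/mol, from 13.7 kcal/mol to 10.2 kcal/mol.

Now I look inside each transition state, and I fix my terms for that: by bond order is meant the Wiberg bond order in the IAO basis, by charge the IAO charge, at B3LYP-D3(BJ)/def2-SVP. I take C9-N4 now, the bond at the atom that carries the group, and I set O7-C2 beside it in the bromo member: at the transition state of the bromo member, O7-C2 is less advanced than C9-N4. N4 is the atom that meets C9. The bromo member shows a charge of -0.21 e on N4 at the transition state of the bromo member, and the hydrogen member shows a charge of -0.23 e on N4 at the transition state of the hydrogen member.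

Then I compare the progress of the new bonds and the charges on the other reacting atoms. The two members are about the same in the mean share of their change in bond order that the two forming bonds have made, the charge on C9, the charge on O7 and the charge on C2, all at the transition state.

How evenly do the bonds change? The synchronicity at the transition state of the hydrogen member, 0.66, is larger than that at the transition state of the bromo member, 0.60. As for the place on the path, the transition state is early in both members.

Where does the step end? The reaction energy in electronic energy between the separate, relaxed molecules of the two sides at ωB97M-V/def2-TZVP//B3LYP-D3(BJ)/def2-SVP in the gas phase for the hydrogen member, -42.2 kcal/mol, is higher than that for the bromo member, -49.9 kcal/mol.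

I close with a second pair of barriers: the barrier in electronic energy above the separated molecules at B3LYP-D3(BJ)/def2-SVP in the gas phase for the bromo member, 5.5 kcal/mol, is lower than that for the hydrogen member, 10.3 kcal/mol.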